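Notes for later, both drawings up front: `C[C@@H]1[N:12](C)[CH2:9]1>>C[C@@H]1[NH+:12](C)[CH-:9]1` and then `C[C:3]#[N:4].O=[C:1]=[CH:13][CH3:6]>>C/[C:3](=[N:4]/[H])[CH:13]1[C:1](=O)[CH2:6]1`. Between the hydrogen shift in the dimethylaziridine and the coupling of acetonitrile with methylketene, which has the higher barrier, and does the answer stay the same from electronic energy to free energy?

Start with the first reaction, read atom by atom. The reactant `C[C@H]1[CH2:9][N:12]1C` is a three-membered ring built from one nitrogen and two carbons, an aziridine. The nitrogen, N12, carries a methyl group. One ring carbon carries a methyl group and one hydrogen, and it is drawn as a stereocentre. The other ring carbon, C9, is a methylene with two hydrogens, and H9 is one of them. Nothing else hangs on the ring: no carbonyl, no further heteroatom, no charge.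

The change is short to write down. C9-H9 breaks. N12-H9 forms. C9 and N12 are direct neighbours in the ring, and H9 goes from one to the other. No ring bond forms or breaks, and the ring is still three-membered in the product `C[C@H]1[CH-:9][NH+:12]1C`. N12 there bears four bonds: its methyl group, the former H9 and the two ring bonds. It has a formal plus charge. C9 bears one hydrogen and its two ring bonds, and it has a formal minus charge. The molecule as a whole is neutral, with the two formal charges on adjacent ring atoms. New at the end: a nitrogen-hydrogen bond and a pair of opposite formal charges. Gone: one carbon-hydrogen bond. The heavy-atom skeleton is the same on both sides of the arrow.

Now the second reaction, which has a good deal more to track. Two molecules go in, and neither has a ring. `C[C:3]#[N:4]` is acetonitrile: a methyl group on C3, and C3 joined to N4 by a triple bond. `[CH3:6][CH:13]=[C:1]=O` is methylketene: an oxygen doubly bonded to C1, C1 doubly bonded to C13, and C13 carrying one hydrogen and the methyl carbon C6. H6 is one of the three hydrogens on C6.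

Three bonds form. C3-C13 joins the two molecules. N4-H6 puts a hydrogen on the nitrile nitrogen. C1-C6 closes a ring. One bond breaks, C6-H6. C3-N4 drops to a double bond, and C1-C13 drops to a single bond. At the transition state the reacting atoms form a ring of six atoms.

The product `[H]/[N:4]=[C:3](/C)[CH:13]1[CH2:6][C:1]1=O` is one neutral molecule. Its ring is three-membered, all carbon: C1, C6 and C13. C1 keeps its oxygen, which makes the ring a ketone. C6 is now a ring methylene with two hydrogens. C13 keeps its one hydrogen and carries the piece that came from acetonitrile: C3 with its methyl group and a double bond to N4, and N4 bearing the former H6, an imine group outside the ring. Every atom of both reactants ends up in this one product, and nothing leaves.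

Setting the two drawings side by side, two molecules go into the second reaction, one into the first reaction; in both a hydrogen is among the atoms whose bonds form or break. In each, the hydrogen leaves a carbon and ends on a nitrogen, and each product holds a three-membered ring. The drawings differ in much else. The aziridine step makes no new bond between heavy atoms, while the coupling makes two new carbon-carbon bonds and one new ring. The aziridine's ring is there at both ends of the arrow. The aziridine product carries two formal charges, and the coupling product carries none. In the aziridine the hydrogen moves between two atoms bonded to each other; in the coupling, the carbon it leaves and the nitrogen it reaches start in different molecules.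

Now the calculation on the aziridine and on the acetonitrile and methylketene pair. All barriers here stand at ωB97M-V/def2-TZVP on geometries from B3LYP-D3(BJ)/def2-SVP in the gas phase; the first reaction's barriers are counted from the minimum at the reactant end of the path, the second's from the separated molecules. Temperature 298.15 K; zero-point and thermal terms from a frequency calculation at B3LYP-D3(BJ)/def2-SVP. For the first reaction, in kcal/mol: 66.3 in electronic energy, 63.0 with zero-point energy, 63.1 as an enthalpy, 63.0 as a free energy (harmonic, 1 atm), 63.0 as a free energy (low modes after Grimme, 1 M). The second reaction's barrier in kcal/mol: electronic energy 63.1; with zero-point energy 61.8; enthalpy 60.7; free energy (harmonic, 1 atm) 73.1; free energy (low modes after Grimme, 1 M) 71.3. At 298.15 K a move of the standard state from 1 atm to 1 M takes 1.9 kcal/mol (RT ln 24.46) off a free-energy barrier where two molecules become one saddle point, as in the second reaction; where one species goes in, as in the first reaction, it changes nothing. Apart from the standard state, the last step moves the first reaction's barrier by 0.0 and the second's by +0.1 kcal/mol: the low modes' treatment after Grimme.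

Set the hydrogen shift in the aziridine beside the coupling of acetonitrile with methylketene, and the first reaction's barrier is the higher by 3.2 kcal/mol in electronic energy and the lower by 8.3 kcal/mol in free energy (low modes after Grimme, 1 M): the two have changed places. Keep both drawings in view: a hydrogen moving within one three-membered ring on one side, and on the other a coupling of two molecules that builds a new three-membered ring. Counted as the first reaction's barrier less the second's, the gap goes from +3.2 kcal/mol in electronic energy to -8.3 kcal/mol in free energy (low modes after Grimme, 1 M); of this change by -11.5 kcal/mol, zero-point energy gives -2.0, the step to enthalpy +1.2, the step to free energy -12.5 and the last step +1.8 kcal/mol. Of the four steps the step to free energy moves the gap most; the parts of the step to free energy and of the last step have opposite signs. For the aziridine with its single reactant and the pair with its two, from enthalpy to free energy (harmonic, 1 atm) the second reaction's barrier shifts by +12.4 and the first reaction's by -0.1 kcal/mol; 12.5 kcal/mol lies between the two steps, and the higher one is the second reaction's. The aziridine is one molecule going in and still one structure at its saddle point. The first reaction: translation 0.0, rotation 0.0, vibrations -0.1 kcal/mol: together the step of -0.1 kcal/mol from enthalpy to free energy (harmonic, 1 atm). Acetonitrile and methylketene are two molecules going in and one structure at the saddle point. The second reaction: translation +10.6, rotation +4.3, vibrations -2.5 kcal/mol: together the step of +12.4 kcal/mol from enthalpy to free energy (harmonic, 1 atm). Side by side, translation and rotation, the motion of whole molecules, move the second reaction's barrier by +14.9 and the first reaction's by 0.0 kcal/mol: in the second reaction the vibrations give back a part of what the lost motion costs. With one aziridine on one side and acetonitrile and methylketene on the other, the step from enthalpy to free energy is the higher for the reaction from two molecules, as in 100 of 100 pairs of this kind. At the saddle point the two partners are one structure: what were free motions of two whole molecules are vibrations of one; that costs entropy, and so free energy at 298.15 K. Going back to the aziridine and to the coupling one at a time, the step that moves the barrier most is the step from electronic energy to electronic energy with zero-point energy in the first reaction (-3.3 kcal/mol) and the step from enthalpy to free energy (harmonic, 1 atm) in the second (+12.4 kcal/mol).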